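Which bonds have to go in `CCO[C:9]1=[CH:6][CH2:1][S:10](=O)(=O)[CH2:7][CH:8]=[CH:4]1>>CCO/[C:9]([CH:6]=[CH2:1])=[CH:4]/[CH:8]=[CH2:7].O=[S:10]=O`? Two break, C1-S10 and C7-S10, and none forms. C1 and C7 are the two methylene carbons bonded to S10, and the ring as drawn has seven members, with the ethoxy group on C9. Once S10 has left with both of its oxygens, the carbons that remain form an open chain. Along that chain C6-C9 drops to a single bond, and so does C4-C8, while C1-C6, C9-C4 and C8-C7 each rise to a double bond. The step drawn here, read from left to right, is a cheletropic loss of sulfur dioxide from a 2,7-dihydrothiepine 1,1-dioxide to a hexa-1,3,5-triene whose middle double bond is cis along the chain.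

What has to be known before any barrier is quoted? First of all, the level it belongs to. The saddle point and the minima on both sides were optimised at B3LYP-D3(BJ)/def2-SVP, and every other level here is a single point on those geometries. For the energies, the level is B3LYP-D3(BJ)/def2-SVP in the gas phase and the energies are given in electronic energy, unless something else is named; a barrier is counted from the reactant at its lowest located minimum. Two questions are open. What happens to the barrier at B3LYP/6-31G(d), and what happens to it at M06-2X/6-31G(d)?

One level at a time, then, and the shift before the figure. Going from B3LYP-D3(BJ)/def2-SVP to B3LYP/6-31G(d)//B3LYP-D3(BJ)/def2-SVP, in electronic energy in the gas phase, raises the barrier, counted from the reactant at its lowest located minimum, by 1.6 kcal/mol. That leaves the level with the other functional on the same basis set. Going from B3LYP-D3(BJ)/def2-SVP to M06-2X/6-31G(d)//B3LYP-D3(BJ)/def2-SVP, in electronic energy in the gas phase, raises the barrier, counted from the reactant at its lowest located minimum, by 12.6 kcal/mol. A shift alone still leaves the sceptic asking for the height of the saddle point itself. How high does each level place it? With the saddle point and the minima on both sides kept as optimised at B3LYP-D3(BJ)/def2-SVP, the barrier in electronic energy above the reactant at its lowest located minimum in the gas phase comes to 20.4 kcal/mol at B3LYP-D3(BJ)/def2-SVP, 22.0 kcal/mol at B3LYP/6-31G(d) and 33.0 kcal/mol at M06-2X/6-31G(d).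

A barrier says nothing yet about the two ends of the step. What separates the ring from the triene and sulfur dioxide, each relaxed on its own? The calculation arrives at an 11.8 kcal/mol reaction energy in electronic energy between the separate, relaxed molecules of the two sides at B3LYP-D3(BJ)/def2-SVP in the gas phase. Next in the same order of levels stands a 6.7 kcal/mol reaction energy in electronic energy between the separate, relaxed molecules of the two sides at B3LYP/6-31G(d)//B3LYP-D3(BJ)/def2-SVP in the gas phase. The last entry is a 20.1 kcal/mol reaction energy in electronic energy between the separate, relaxed molecules of the two sides at M06-2X/6-31G(d)//B3LYP-D3(BJ)/def2-SVP in the gas phase.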